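`CCC[C:5](=[O:9])[CH2:7][Si:4](C)(C)C>>CCC[C:5]([O:9][Si:4](C)(C)C)=[CH2:7]`

`C[Si:4](C)(C)[CH2:7][C:5](C1CC1)=[O:9]>>C[Si:4](C)(C)[O:9][C:5](C1CC1)=[CH2:7]`

As drawn, from left to right, either reaction is a 1,3-shift of a silyl group from carbon to oxygen.

The single change between the two structures is the group on C5. In the propyl member that group is an open propyl chain. In the cyclopropyl member it is a cyclopropyl group, a ring of three carbons joined to the rest of the molecule through one ring carbon. Everything else in the drawing is shared. Each reactant is a ketone: C5 carries O9 as its carbonyl oxygen and is also bonded to the methylene carbon C7. C7 holds Si4, the silicon of a trimethylsilyl group, whose three methyl groups stay in place on Si4 throughout. The same bonds change in both reactions. The Si4-O9 bond forms and the Si4-C7 bond breaks. C5-O9 drops to a single bond, and C7-C5 rises to a double bond. The varied group stays bonded to C5, an atom that neither gains nor loses a neighbour and stands next to both O9 and C7. The products are silyl enol ethers, one for each member, with a terminal methylene group at C7 and the trimethylsilyl group on O9. The ring is drawn intact in the product of the cyclopropyl member.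

No structure is optimised anew for the other kind of energy: geometries and harmonic frequencies are those of B3LYP-D3(BJ)/def2-SVP; at 1.0 kcal/mol or less a gap counts as too close to call; the barriers are given at B3LYP-D3(BJ)/def2-SVP, in the gas phase, all of them; either member's barrier starts from the reactant at its lowest located minimum; a free energy here means 298.15 K and an ideal gas at 1 atm for every molecule.

In electronic energy the barrier is 35.6 kcal/mol for the propyl member and 34.1 kcal/mol for the cyclopropyl member: the cyclopropyl member has the lower barrier, by 1.5 kcal/mol.

The propyl member comes to a barrier of 35.0 kcal/mol in free energy, the cyclopropyl member to one of 34.3 kcal/mol: the two lie 0.7 kcal/mol apart, too close to call.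

Going from electronic energy to free energy, the barrier of the propyl member moves by -0.6 kcal/mol, that of the cyclopropyl member by +0.2 kcal/mol; the gap between the two, counted as the cyclopropyl member's barrier less the propyl member's, changes from -1.5 kcal/mol to -0.7 kcal/mol, by 0.8 kcal/mol.

Among 196 counted pairs that 185 reactions of the class form, a single barrier moves by a median of 0.4 kcal/mol, the gap of a pair by a median of 0.5 kcal/mol, signs left aside; eight of ten gaps stay within 0.9 kcal/mol; counted over the 127 pairs whose gap is called in electronic energy: the same order in free energy in 105, the other order in none, too close to call in 22; the count takes in this pair too.

Should a further pair of this class come up, the estimate of the gap in free energy is the gap in electronic energy, to within 0.9 kcal/mol in eight cases of ten; a single barrier moves no further here than a gap: 0.4 kcal/mol in the median against 0.5 kcal/mol; what is counted is what the change of the kind of energy does to a pair's gap, not the error of the harmonic treatment.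

With 0.8 kcal/mol, the move of this pair's gap lies within the allowance of 0.9 kcal/mol; the cyclopropyl member has the lower barrier in electronic energy; in free energy the two are too close to call.

How often such an estimate holds was counted on some computed cases of the class; for further cases it may hold less often.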